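`C[C:8](C)=[S+:7][O-:3].O=[N+]([O-])c1ccc([C:6]#[CH:4])cc1>>C[C:8]1(C)[S:7][O:3][C:6](c2ccc([N+](=O)[O-])cc2)=[CH:4]1`

`C[C:8](C)=[S+:7][O-:3].C[C:6]#[CH:4]>>C[C:8]1(C)[S:7][O:3][C:6](C)=[CH:4]1`

As drawn, from left to right, either reaction is a 1,3-dipolar cycloaddition of a sulfine (a thiocarbonyl oxide) to an alkyne.

The 4-nitrophenyl member and the methyl member share one sulfine, the dimethyl compound: C8 carries two methyl groups and a double bond to S7, and S7, formally positive, is bonded to O3, formally negative. The partner in each reaction is a terminal alkyne with a triple bond between C4 and C6, and C4 bears hydrogen. The bond changes are the same in both. C8-C4 forms at one end of the sulfine unit and O3-C6 forms at the other, so the two molecules close into a ring of five atoms: C8, S7, O3, C6 and C4. C8-S7 drops to a single bond, C4-C6 drops to a double bond, and the formal charges on S7 and O3 disappear. No atom leaves either molecule.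

One group is changed, and it stands on C6. In the 4-nitrophenyl member, C6 bears a benzene ring through one ring carbon, with a nitro group on the opposite ring carbon; in the methyl member, C6 bears a methyl group. C6 gains a bond in the reaction, so the varied group sits directly on a reacting atom. Each product has a double bond between C6 and C4 inside the ring, two methyl groups on C8, and the varied group on C6, which is now also bonded to O3.

The kind of energy and the medium stay the same throughout: electronic energy, in the gas phase; at 1.0 kcal/mol or less a gap counts as too close to call; the energies at both levels rest on the geometries optimised at B3LYP-D3(BJ)/def2-SVP; a barrier means, for both members, the height above the separated molecules.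

The 4-nitrophenyl member's barrier stands at 11.9 kcal/mol and the methyl member's at 14.2 kcal/mol at B3LYP-D3(BJ)/def2-SVP; between the two lies a gap of 2.3 kcal/mol, the 4-nitrophenyl member being the lower.

At ωB97M-V/def2-TZVP one finds a barrier of 22.8 kcal/mol for the 4-nitrophenyl member and of 23.6 kcal/mol for the methyl member; the gap, 0.8 kcal/mol, is too close to call.

With the change of level the 4-nitrophenyl member's barrier moves by +10.9 kcal/mol and the methyl member's by +9.4 kcal/mol; taken as the methyl member's barrier less the 4-nitrophenyl member's, the gap is +2.3 kcal/mol at B3LYP-D3(BJ)/def2-SVP and +0.8 kcal/mol at ωB97M-V/def2-TZVP, a move of 1.5 kcal/mol.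

With 562 pairs of 457 reactions of this class counted, a gap moves by 0.5 kcal/mol in the median where a barrier moves by 10.3 kcal/mol (sizes alone), and by 1.1 kcal/mol or less in eight pairs of ten; where the gap is called at B3LYP-D3(BJ)/def2-SVP, in 276 pairs, the order holds at ωB97M-V/def2-TZVP in 214, turns in none and is too close to call in 62; this pair is among those counted.

With a further pair of the class in view, take the gap at B3LYP-D3(BJ)/def2-SVP as the estimate of the gap at ωB97M-V/def2-TZVP, usually to within 1.1 kcal/mol; the barriers themselves move at least twice as far: 10.3 kcal/mol in the median against 0.5 kcal/mol; these numbers are on the change of level alone, not on how true either level is.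

With 1.5 kcal/mol, the move of this pair's gap lies beyond the allowance of 1.1 kcal/mol; the pair's order, called at B3LYP-D3(BJ)/def2-SVP, comes too close to call at ωB97M-V/def2-TZVP.

How often such an estimate holds was counted on some computed cases of the class; for further cases it may hold less often.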